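I start with the bonds and write the step out to read them: `COc1ccc([C:7]#[N+:2][N-:6][C:1](C(F)(F)F)=[CH2:4])cc1>>COc1ccc([C:7]2=[N:2][N:6]=[C:1](C(F)(F)F)[CH2:4]2)cc1`. One bond forms: C7-C4, between the carbon that carries the methoxyphenyl ring and the methylene end of the vinyl group. No bond breaks as drawn. C7-N2 is drawn triple on the left and double on the right. N6-C1 rises to a double bond. C1-C4 drops to a single bond. The plus on N2 and the minus on N6 are gone on the right. The trifluoromethyl group stays on C1, and C4 keeps its two hydrogens.

The step drawn here, read from left to right, is a 1,5-electrocyclisation of an N-vinyl nitrile imine.

Now my questions. How high is the climb to the saddle point? From which starting point do I count it? Does the number move when I change the level on the same geometries? Does it move when I add a continuum medium? And where does the step lead?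

The setting, unless another is named: electronic energy, ωB97M-V/def2-TZVP//B3LYP-D3(BJ)/def2-SVP, the gas phase, with a barrier measured from the reactant at its lowest located minimum.

I begin with the height. The calculation finds a 14.8 kcal/mol barrier at ωB97M-V/def2-TZVP//B3LYP-D3(BJ)/def2-SVP in the gas phase, in electronic energy, above the reactant at its lowest located minimum.

Next, the starting point. That count starts from the reactant's own minimum. The path also has a minimum at its reactant end, and I treat that as a starting point of its own. Counting from there, I get a 14.8 kcal/mol barrier at ωB97M-V/def2-TZVP//B3LYP-D3(BJ)/def2-SVP in the gas phase, in electronic energy, above the minimum at the reactant end of the path.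

Now the level. I keep the geometries and set the levels side by side. On the geometries optimised at B3LYP-D3(BJ)/def2-SVP, the saddle point's and those of the minima on both sides, the barrier in electronic energy above the reactant at its lowest located minimum in the gas phase comes to 17.9 kcal/mol at B3LYP-D3(BJ)/def2-SVP, 18.2 kcal/mol at M06-2X/6-311+G(d,p), 17.9 kcal/mol at M06-2X/6-31G(d), 16.5 kcal/mol at PBE0-D3(BJ)/def2-TZVP and 14.8 kcal/mol at ωB97M-V/def2-TZVP.

The reference for shifts is the level of the geometries themselves. I go through three shifts against it, one at a time. First, with B3LYP-D3(BJ)/def2-SVP as the reference, M06-2X/6-311+G(d,p)//B3LYP-D3(BJ)/def2-SVP moves the barrier, counted from the reactant at its lowest located minimum, by no more than 0.3 kcal/mol, in electronic energy in the gas phase: the two values count as about the same. Then, from B3LYP-D3(BJ)/def2-SVP to M06-2X/6-31G(d)//B3LYP-D3(BJ)/def2-SVP the barrier, counted from the reactant at its lowest located minimum, moves by 0.0 kcal/mol: the two values count as about the same; both barriers are in electronic energy in the gas phase. And with B3LYP-D3(BJ)/def2-SVP as the reference, PBE0-D3(BJ)/def2-TZVP//B3LYP-D3(BJ)/def2-SVP gives a barrier, counted from the reactant at its lowest located minimum, that is 1.4 kcal/mol lower, in electronic energy in the gas phase.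

The medium comes next. Four shifts remain, two continuum models for each of two liquids. I start with one liquid: the barrier, counted from the reactant at its lowest located minimum, moves by 0.2 kcal/mol on the way from the gas phase into a conductor-like polarizable continuum model of acetonitrile, at B3LYP-D3(BJ)/def2-SVP, in electronic energy: the two values count as about the same. Its second model gives this: the barrier, counted from the reactant at its lowest located minimum, moves by 0.0 kcal/mol on the way from the gas phase into the SMD (solvation model based on density) continuum model of acetonitrile, at B3LYP-D3(BJ)/def2-SVP, in electronic energy: the two values count as about the same. Then I take the other liquid: the barrier, counted from the reactant at its lowest located minimum, moves by 0.1 kcal/mol on the way from the gas phase into a conductor-like polarizable continuum model of toluene, at B3LYP-D3(BJ)/def2-SVP, in electronic energy: the two values count as about the same. Its second model completes the set: the barrier, counted from the reactant at its lowest located minimum, moves by 0.5 kcal/mol on the way from the gas phase into the SMD (solvation model based on density) continuum model of toluene, at B3LYP-D3(BJ)/def2-SVP, in electronic energy: the two values count as about the same.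

That leaves the destination. The product is a neutral five-membered ring that bears the trifluoromethyl group and the methoxyphenyl group.

The step shows a reaction energy of -37.2 kcal/mol at B3LYP-D3(BJ)/def2-SVP in the gas phase, in electronic energy, between the minima at the two ends of the path.

The path shows a reaction energy of -47.1 kcal/mol at ωB97M-V/def2-TZVP//B3LYP-D3(BJ)/def2-SVP in the gas phase, in electronic energy, between the minima at the two ends of the path.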